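Take the structures as drawn: `c1cc(cnc1)-c1csc(c1)-c1cc(N(C)C(=O)C2CC2)c[n:3]c1.[CH2:7](c1ccc(cc1)F)[Br:5]>>Fc1ccc(cc1)[CH2:7][n+:3]1cc(cc(c1)N(C(=O)C1CC1)C)-c1scc(c1)-c1cnccc1.[Br-:5]`. What sits around the reacting atoms? N3 is a ring nitrogen, and both ring carbons bonded to it bear hydrogen alone. The next ring carbons on either side bear an amide nitrogen, with its methyl and cyclopropanecarbonyl groups, and a thiophene ring. C7 is a methylene carbon between Br5 and a benzene ring with fluorine in the para position. N3-C7 forms and C7-Br5 breaks; in the product N3 carries a formal positive charge, and bromide stands apart.

What happens here is a displacement of halide from an alkyl halide by the ring nitrogen of a pyridine-type heteroarene.

How high does the barrier lie? A sceptic asks what has to be known before that question means anything: which kind of energy, and measured from which zero? For what comes, barriers count from the separated molecules, in gas-phase electronic energy, if nothing else is said. Both geometries and energies were computed with OrbMol v2, which is a neural network potential.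

On those terms this step has a 24.1 kcal/mol barrier above the separated molecules, in electronic energy. Is electronic energy the only kind worth asking about? The next kind to examine is free energy. Its low modes are treated after Grimme: each vibration's entropy lies between that of a harmonic oscillator and that of a free rotor, the softer vibrations closer to the rotor, while zero-point energy and enthalpy stay harmonic. The same saddle point then shows a 38.8 kcal/mol barrier above the isolated molecules, in free energy (Grimme's treatment of low modes, at 298 K and 1 atm). Put as a shift, the barrier from the separate molecules goes up by 14.7 kcal/mol when free energy replaces electronic energy. The barrier rests on one starting conformer.

And the zero? The two partners also form a minimum of their own on the reactant side, held together as one structure. What does the saddle point look like from there? In electronic energy this step shows a 32.1 kcal/mol barrier above the complex of both partners, in electronic energy. How far apart do the two zeros lie? Counting from the complex of both partners instead of the isolated molecules puts 8.0 kcal/mol on the electronic barrier. What remains is free energy from that same minimum, which gives a 32.3 kcal/mol barrier above the partners' complex, in free energy. The potential was trained to match ωB97M-V with def2-TZVPD.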